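Which bonds change in `N#Cc1ccc([C:8](/[CH:1]=[CH:7]\[CH:4]=[CH2:9])=[CH2:6])cc1>>N#Cc1ccc([C:8]2=[CH:1][CH:7]=[CH:4][CH2:9][CH2:6]2)cc1`, how high is the barrier of this step, and what is to be allowed for on a next step of its class?

The step drawn here, read from left to right, is a 6 pi electrocyclic ring closure.

The one bond to be made is C9-C6, and the other changes are changes of order among bonds that stay in place. C4-C7 rises to a double bond and C1-C8 rises to a double bond. C9-C4 drops to a single bond, C7-C1 drops to a single bond and C8-C6 drops to a single bond.

The reactant is an open chain of six carbon atoms, running C6, C8, C1, C7, C4, C9, in which double and single bonds alternate. Its three double bonds are C8-C6, C7-C1 and C9-C4, and its two single bonds are C1-C8 and C4-C7. The central double bond, C7-C1, is drawn cis: C8 on C1 and C4 on C7 stand on the same side of it. C6 and C9 are the two ends of the chain, and each is a methylene carbon with two hydrogens. C1, C7 and C4 each bear one hydrogen. C8 is the one substituted inner atom of the chain: it bears a benzene ring, and that ring carries a cyano group para to C8.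

The product is a cyclohexadiene, a ring of six carbon atoms closed by the new bond C9-C6, in which C6 and C9 are both ring methylene groups and C8 bears the cyanophenyl group on a ring double bond.

Geometries from B3LYP-D3(BJ)/def2-SVP; on them electronic energies in the gas phase, barriers from the reactant at its lowest located minimum.

The barrier of this step: 26.7 kcal/mol at M06-2X/def2-TZVP; 27.0 kcal/mol at ωB97M-V/def2-TZVP; the move, +0.3 kcal/mol.

For that change the class's median is -0.4 kcal/mol over 171 steps computed alike; eight of ten lie between -1.0 kcal/mol and +0.2 kcal/mol; this step lies over the upper end of that span.

The class's median move, -0.4 kcal/mol, is small: what counts on a next step of this class computed alike is the allowance: the barrier at M06-2X/def2-TZVP with the median added came within 0.6 kcal/mol of the barrier at ωB97M-V/def2-TZVP in eight of ten or more of these steps.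

For this step the sum did not come within the allowance: 26.3 kcal/mol, 0.7 kcal/mol from its barrier at ωB97M-V/def2-TZVP; without the median added the miss is 0.3 kcal/mol; this step is itself among the 171 steps counted.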